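The methyl member is drawn as `CC(C)(C)[C:8]#[N+:9][N-:4]C.C[C:2]#[CH:3]>>CC(C)(C)[c:8]1[n:9][n:4](C)[cH:3][c:2]1C`. In `C[N-:4][N+:9]#[C:8]C(C)(C)C` a tert-butyl group sits on C8 and a methyl group on N4, with N9 between them. In the alkyne `[CH:3]#[C:2]C` a methyl group sits on C2 and a hydrogen on C3. Two bonds form, C8-C2 and N4-C3. The product `Cc1cn(C)nc1C(C)(C)C` has a ring of five atoms.

The second member differs in one group: its alkyne is `[CH:3]#[C:2]C(F)(F)F`, with a trifluoromethyl group on C2 in place of the methyl group. The change therefore sits directly on an atom that gains a bond, and N4, N9 and C8 keep their groups in both members.

From these structures the forecaster reasoned that the filled orbital of the dipole would interact chiefly with the empty orbital of the alkyne. It reasoned that a trifluoromethyl group would lower that empty orbital strongly and narrow the gap, while a methyl group would raise it slightly. A trifluoromethyl group should also place the weight of the empty orbital on C3, where N4 would attack, and the match should be good at both ends. The forecaster expected a noticeable gap between the two barriers, with the trifluoromethyl member below the methyl member.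

The setting, unless another is named: electronic energy, ωB97M-V/def2-TZVP//B3LYP-D3(BJ)/def2-SVP, the gas phase, with a barrier measured from the complex of the two partners. On the direction of the effect, the blind forecast that the trifluoromethyl member would have the lower barrier holds: the barrier in electronic energy above the complex of the two partners at ωB97M-V/def2-TZVP//B3LYP-D3(BJ)/def2-SVP in the gas phase for the methyl member, 14.5 kcal/mol, is higher than that for the trifluoromethyl member, 6.2 kcal/mol. The blind forecast of 3.5 kcal/mol for the gap by which the trifluoromethyl member would lie below the other, both barriers taken in electronic energy above the complex of the two partners at ωB97M-V/def2-TZVP//B3LYP-D3(BJ)/def2-SVP in the gas phase, came out 4.8 kcal/mol too small.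

In the calculation, the barrier in electronic energy above the complex of the two partners at ωB97M-V/def2-TZVP//B3LYP-D3(BJ)/def2-SVP in the gas phase of the trifluoromethyl member lies 8.3 kcal/mol below that of the methyl member. The methyl member also shows a 13.2 kcal/mol barrier in electronic energy above the complex of the two partners at B3LYP-D3(BJ)/def2-SVP in the gas phase for the methyl member. The trifluoromethyl member shows a 4.8 kcal/mol barrier in electronic energy above the complex of the two partners at B3LYP-D3(BJ)/def2-SVP in the gas phase for the trifluoromethyl member.

The transition states themselves come next. The bond orders are of Wiberg's kind, in the IAO basis and the charges are IAO charges, at B3LYP-D3(BJ)/def2-SVP. The transition state is early in both members. The changed group stands on C2, and the bonds to ask about are the two that form, C8-C2 and N4-C3. N4-C3 and C8-C2 are about equally far along at the transition state of the methyl member. Likewise, at the transition state of the trifluoromethyl member, N4-C3 and C8-C2 are about equally far along. How evenly the two bonds change has its own measure: the synchronicity at the transition state of the methyl member, 1.00, is larger than that at the transition state of the trifluoromethyl member, 0.91. The two members are about the same in the mean share of their change in bond order that the two forming bonds have made and the charge on N4, all at the transition state.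

For where the step ends, the reaction energy in electronic energy between the minima at the two ends of the path at ωB97M-V/def2-TZVP//B3LYP-D3(BJ)/def2-SVP in the gas phase for the trifluoromethyl member, -115.0 kcal/mol, is lower than that for the methyl member, -104.5 kcal/mol.

Now the charges on the carbon atoms that gain bonds. C8 carries a charge of -0.01 e on C8 at the transition state of the methyl member, against a charge of 0.01 e on C8 at the transition state of the trifluoromethyl member. On the alkyne carbon that holds the changed group, the charge on C2 at the transition state of the trifluoromethyl member, -0.15 e, is more negative than that at the transition state of the methyl member, -0.06 e. At the alkyne terminus, the charge on C3 at the transition state of the trifluoromethyl member, -0.15 e, is more positive than that at the transition state of the methyl member, -0.23 e.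

Does the charge on C3 at the transition state go along with the barrier here?

In this pair the lower barrier in electronic energy above the complex of the two partners at ωB97M-V/def2-TZVP//B3LYP-D3(BJ)/def2-SVP in the gas phase goes with the less negative charge on C3 at the transition state.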